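`C[C@@H:9]1[CH:2]=[C:7](C(F)(F)F)[CH2:6][O:3][C:1]1=O>>C/[CH:9]=[CH:2]/[C:7](C(F)(F)F)=[CH2:6].O=[C:1]=[O:3]`

`C[C@H:9]1[CH:2]=[C:7](Cl)[CH2:6][O:3][C:1]1=O>>C/[CH:9]=[CH:2]/[C:7](Cl)=[CH2:6].O=[C:1]=[O:3]`

Taken from left to right as drawn, each of the two reactions is a retro-hetero-Diels-Alder loss of carbon dioxide from a 3,6-dihydro-2-pyranone to a diene.

Common to the trifluoromethyl member and the chloro member is the form of the scheme: the left-hand side holds one molecule, a six-membered ring with one oxygen atom in it and a carbonyl group on it, and the right-hand side holds two molecules, an open-chain diene and carbon dioxide. In both members C9-C1 breaks and C6-O3 breaks, and the ring is gone on the right-hand side. No pair of atoms is bonded there that stands unbonded on the left-hand side; what the right-hand side has in addition are double bonds. C9-C2 rises to a double bond, as does C7-C6, and the diene carries them on either side of C2-C7, which drops to a single bond. O3-C1 rises to a double bond in the carbon dioxide. The one group that is changed is the group on C7: a trifluoromethyl group in the trifluoromethyl member, a chlorine atom in the chloro member. It sits on C7 on each side. C7 is an atom whose bonds change, and it stands next to C6, one end of the broken C6-O3. C2 stands between C7 and C9.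

Two reaction energies within 1.0 kcal/mol of each other are too close to call; otherwise the more negative one is named as the lower; gas phase and electronic energy are common to the four reaction energies; one definition serves both members: right-hand side less left-hand side, taken between the separate, relaxed molecules of the two sides; structures are not part of the comparison: reactants and products are those optimised at B3LYP-D3(BJ)/def2-SVP for both levels.

The trifluoromethyl member's reaction energy at B3LYP/def2-SVP amounts to -4.3 kcal/mol, the chloro member's to -6.4 kcal/mol; the difference comes to 2.1 kcal/mol, and the lower value belongs to the chloro member.

At B3LYP-D3(BJ)/def2-SVP, 0.5 kcal/mol is computed as the reaction energy of the trifluoromethyl member, -1.6 kcal/mol as that of the chloro member; the chloro member's reaction energy is the lower of the two, by 2.1 kcal/mol.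

Run the chloro member's reaction forwards and the trifluoromethyl member's backwards, on paper: the energy of that exchange is the chloro member's reaction energy less the trifluoromethyl member's.

The step from B3LYP/def2-SVP to B3LYP-D3(BJ)/def2-SVP changes the reaction energy of the trifluoromethyl member by +4.8 kcal/mol and that of the chloro member by +4.8 kcal/mol: the difference stays at -2.1 kcal/mol, the same to the tenth.

Within the class (388 counted pairs from 307 reactions), signs aside, the median is 4.5 kcal/mol for a reaction energy's shift and 0.4 kcal/mol for a difference's change, and 0.9 kcal/mol bounds the change in eight pairs out of ten; a lower member is named at B3LYP/def2-SVP in 277 pairs; at B3LYP-D3(BJ)/def2-SVP that member stays lower in 259, gives way in none, and the call is too close in 18; this pair is one of the pairs counted for the class.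

For a pair of the class that was not counted, no correction is applied: the difference at B3LYP/def2-SVP is taken over at B3LYP-D3(BJ)/def2-SVP, and eight times out of ten that misses by 0.9 kcal/mol or less; the lower member stays the lower in 259 of 277 pairs that can be ranked; single reaction energies are shifted at least twice as much, 4.5 kcal/mol against 0.4 kcal/mol in the median; agreement between the two settings is counted; the accuracy of either level is a separate matter.

In this pair the difference is the same to the tenth at both settings, within the rule's 0.9 kcal/mol; the chloro member stays the lower member, at B3LYP/def2-SVP and at B3LYP-D3(BJ)/def2-SVP.

How often such an estimate holds was counted on some computed cases of the class; for further cases it may hold less often.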